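The amine-borane `[BH3-:4][NH2+:6]c1ccccc1` has a phenyl ring on N6, and `[BH3-:4][NH2+:6]C1CC1` has a cyclopropyl ring on that atom. In both, N6 also bears H6 and is bonded to B4, and B4 bears H4. The partner in both reactions is the imine `C/[CH:7]=[N:8]/C`, with C7 doubly bonded to N8. The reaction of the phenyl member is drawn as `c1ccc([NH2+:6][BH3-:4])cc1.C/[CH:7]=[N:8]/C>>c1ccc([NH:6][BH2:4])cc1.C[CH2:7][NH:8]C`, and the cyclopropyl member has the same labels and the same bonds in play. Two bonds form, H6-N8 and H4-C7, and two break, H6-N6 and B4-H4. C7-N8 drops to a single bond. The products are `[BH2:4][NH:6]c1ccccc1` or `[BH2:4][NH:6]C1CC1`, each with the amine `CCNC`. The one group that varies sits directly on N6, an atom that loses a bond to H6.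

The forecaster reasoned that the cyclopropyl group would behave as an alkyl group and would keep N6 electron-rich. It reasoned that the phenyl ring would pull electron density out of N6 and would make H6 more protic. That should ease the passage of H6 to N8. The ring should also spread out the negative character that would gather on N6 as H6 leaves. The forecaster thought that a less hydridic H4 would work against the phenyl member, but it judged the gain at H6 to weigh heavier. The forecaster concluded that the phenyl member would have the lower barrier, and it guessed a size for the gap.

Energies are given in electronic energy at ωB97M-V/def2-TZVP//B3LYP-D3(BJ)/def2-SVP in the gas phase, unless something else is named, and a barrier is counted from the separated molecules. The blind forecast that the phenyl member would have the lower barrier holds: the barrier in electronic energy above the separated molecules at ωB97M-V/def2-TZVP//B3LYP-D3(BJ)/def2-SVP in the gas phase for the phenyl member, 10.2 kcal/mol, is lower than that for the cyclopropyl member, 14.9 kcal/mol. On the size of the gap, the blind forecast of 2.5 kcal/mol for the gap by which the phenyl member would lie below the other, both barriers taken in electronic energy above the separated molecules at ωB97M-V/def2-TZVP//B3LYP-D3(BJ)/def2-SVP in the gas phase, came out 2.2 kcal/mol too small. For the pair as drawn, the barrier in electronic energy above the separated molecules at ωB97M-V/def2-TZVP//B3LYP-D3(BJ)/def2-SVP in the gas phase of the cyclopropyl member lies 4.7 kcal/mol above that of the phenyl member.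

Bond orders are Wiberg bond orders in the IAO basis, at B3LYP-D3(BJ)/def2-SVP. H6 leaves the changed atom N6, and the bond to look at next is H6-N6. H6-N6 at the transition state of the phenyl member, 1.55 Å, is longer than that bond at the transition state of the cyclopropyl member, 1.28 Å, and the share of its change in bond order that H6-N6 has made at the transition state of the cyclopropyl member, 41%, is smaller than that at the transition state of the phenyl member, 68%. The same hydrogen ends on the imine nitrogen, in H6-N8. H6-N8 at the transition state of the phenyl member, 1.13 Å, is shorter than that bond at the transition state of the cyclopropyl member, 1.30 Å, and the share of its change in bond order that H6-N8 has made at the transition state of the cyclopropyl member, 41%, is smaller than that at the transition state of the phenyl member, 65%. The boron side comes next, with B4-H4. B4-H4 at the transition state of the cyclopropyl member, 1.33 Å, is longer than that bond at the transition state of the phenyl member, 1.28 Å, and the share of its change in bond order that B4-H4 has made at the transition state of the cyclopropyl member, 34%, is larger than that at the transition state of the phenyl member, 14%. H4 ends on the imine carbon, in H4-C7. H4-C7 at the transition state of the phenyl member, 2.07 Å, is longer than that bond at the transition state of the cyclopropyl member, 1.59 Å, and the share of its change in bond order that H4-C7 has made at the transition state of the phenyl member, 11%, is smaller than that at the transition state of the cyclopropyl member, 31%.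

The bonds of each member can also be set against one another. At the transition state of the phenyl member, H6-N6 and H6-N8 are about equally far along, and B4-H4 and H4-C7 are about equally far along at the transition state of the phenyl member. H6-N8 is further along than B4-H4 at the transition state of the phenyl member. At the transition state of the cyclopropyl member, H6-N6 and H6-N8 are about equally far along, and at the transition state of the cyclopropyl member, B4-H4 and H4-C7 are about equally far along. On the path as a whole, the transition state is early in both members. At the end of the step, the reaction energy in electronic energy between the separate, relaxed molecules of the two sides at ωB97M-V/def2-TZVP//B3LYP-D3(BJ)/def2-SVP in the gas phase for the phenyl member, -28.9 kcal/mol, is lower than that for the cyclopropyl member, -25.8 kcal/mol. The barrier in electronic energy above the separated molecules at B3LYP-D3(BJ)/def2-SVP in the gas phase for the cyclopropyl member, 7.4 kcal/mol, is higher than that for the phenyl member, 2.6 kcal/mol.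

Does the barrier go along with the share of its change in bond order that B4-H4 has made?

In this pair the lower barrier in electronic energy above the separated molecules at ωB97M-V/def2-TZVP//B3LYP-D3(BJ)/def2-SVP in the gas phase goes with the smaller share of its change in bond order that B4-H4 has made at the transition state.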